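`COc1ccccc1[C:6]1=[C:5](Cl)[CH2:3][O:1][C:4](=O)[CH2:7]1`

Two bonds have to break in this step, C7-C4 and C3-O1, and no new bond joins two atoms that were apart: `COc1ccccc1[C:6]1=[C:5](Cl)[CH2:3][O:1][C:4](=O)[CH2:7]1>>COc1ccccc1[C:6]([C:5](Cl)=[CH2:3])=[CH2:7].O=[C:4]=[O:1]`. Both bonds belong to the six-membered ring of the reactant, in which C5 carries the chlorine and C6 the ortho-methoxyphenyl group. C4 keeps O1 and its carbonyl oxygen and leaves as carbon dioxide. Along the way, O1-C4 rises to a double bond, C7-C6 rises to a double bond, C5-C3 rises to a double bond, and C6-C5 drops to a single bond.

The step drawn here, read from left to right, is a retro-hetero-Diels-Alder loss of carbon dioxide from a 3,6-dihydro-2-pyranone to a diene.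

The saddle point and the minima on both sides were optimised at B3LYP-D3(BJ)/def2-SVP in the gas phase. Every other level here is a single point on those structures. How high is the barrier on the level of the optimisation? What do the single points give for this saddle point, and how far does each stand from that first number?

What follows is electronic energy at B3LYP-D3(BJ)/def2-SVP in the gas phase wherever nothing else is named, with each barrier counted from the reactant at its lowest located minimum. For the loss of carbon dioxide from `COc1ccccc1C1=C(Cl)COC(=O)C1`, the calculation finds a 39.5 kcal/mol barrier in electronic energy above the reactant at its lowest located minimum at B3LYP-D3(BJ)/def2-SVP in the gas phase.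

Now the single points, taken one functional after another. The series opens with a 40.6 kcal/mol barrier in electronic energy above the reactant at its lowest located minimum at B3LYP/6-31G(d)//B3LYP-D3(BJ)/def2-SVP in the gas phase. Next in the series stands a 38.8 kcal/mol barrier in electronic energy above the reactant at its lowest located minimum at B3LYP-D3(BJ)/6-31G(d)//B3LYP-D3(BJ)/def2-SVP in the gas phase. The series closes on a 44.8 kcal/mol barrier in electronic energy above the reactant at its lowest located minimum at ωB97X-D/6-311+G(d,p)//B3LYP-D3(BJ)/def2-SVP in the gas phase.

What separates the two sides of the step, with `C=C(Cl)C(=C)c1ccccc1OC` and `O=C=O` apart on the right? The optimisation level brings a reaction energy in electronic energy between the separate, relaxed molecules of the two sides at B3LYP-D3(BJ)/def2-SVP in the gas phase that comes to 4.4 kcal/mol. The opening single point brings a reaction energy in electronic energy between the separate, relaxed molecules of the two sides at B3LYP/6-31G(d)//B3LYP-D3(BJ)/def2-SVP in the gas phase that comes to 1.0 kcal/mol. The next one yields a reaction energy in electronic energy between the separate, relaxed molecules of the two sides at B3LYP-D3(BJ)/6-31G(d)//B3LYP-D3(BJ)/def2-SVP in the gas phase that comes to 5.3 kcal/mol. The closing one yields a reaction energy in electronic energy between the separate, relaxed molecules of the two sides at ωB97X-D/6-311+G(d,p)//B3LYP-D3(BJ)/def2-SVP in the gas phase that comes to 1.9 kcal/mol.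

How far, then, does a barrier from a single point stand from the barrier on the level of the optimisation? Set against B3LYP-D3(BJ)/def2-SVP, B3LYP-D3(BJ)/6-31G(d)//B3LYP-D3(BJ)/def2-SVP moves the barrier, counted from the reactant at its lowest located minimum, by 0.7 kcal/mol, which counts as about the same, both in electronic energy in the gas phase. Set against B3LYP-D3(BJ)/def2-SVP, ωB97X-D/6-311+G(d,p)//B3LYP-D3(BJ)/def2-SVP raises the barrier, counted from the reactant at its lowest located minimum, by 5.3 kcal/mol, both in electronic energy in the gas phase.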